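`c1cc([C:9]2=[CH:3][CH2:11][CH:5]=[CH:1][CH2:10]2)ccn1`

A pyridine ring stands on C9 in the reaction `c1cc([C:9]2=[CH:3][CH2:11][CH:5]=[CH:1][CH2:10]2)ccn1>>c1cc(-[c:9]2[cH:10][cH:1][cH:5][cH:11][cH:3]2)ccn1.[H][H]`, and C9 is bonded to C10, one of the two carbons that give up a hydrogen. As drawn, from left to right, this step is a loss of dihydrogen from a cyclohexa-1,4-diene to an arene. The pyridine ring in `[CH:5]1=[CH:1][CH2:10][C:9](c2ccncc2)=[CH:3][CH2:11]1` is joined through its carbon opposite the nitrogen and carries no further substituent. The carbocycle has six members, which run C9, C3, C11, C5, C1, C10 and back to C9. Its two double bonds are C3-C9 and C1-C5. Its two methylene carbons are C11 and C10, and two ring atoms stand between them on each way round the ring: C3 and C9 on one, C5 and C1 on the other. C3, C5 and C1 bear one hydrogen each, while C9 bears the pyridine ring and no hydrogen. Of the two hydrogens on C10, H10 is the one that leaves; of the two on C11, H11 leaves. C11-H11 breaks, H10-C10 breaks, and H10-H11 forms, which gives the dihydrogen molecule `[H][H]`. No bond between two carbons breaks, and the pyridine ring has no atom among those labelled. The four ring bonds C10-C1, C10-C9, C5-C11 and C11-C3, drawn single in the reactant, gain double-bond character. C3-C9 and C1-C5 stand as double bonds in the reactant and as bonds of a benzene ring in the product. New in `[cH:5]1[cH:1][cH:10][c:9](-c2ccncc2)[cH:3][cH:11]1` is that benzene ring, on which C11 and C10 each bear one hydrogen and C9 bears the pyridine ring. Electronic energies in the gas phase, barriers from the reactant at its lowest located minimum; both levels on geometries from B3LYP-D3(BJ)/def2-SVP. At B3LYP-D3(BJ)/def2-SVP this step's barrier is 46.2 kcal/mol, at ωB97M-V/def2-TZVP 49.4 kcal/mol: a move by +3.2 kcal/mol. For that change the class's median is +3.6 kcal/mol over 73 steps computed alike; eight of ten lie between +3.2 kcal/mol and +4.0 kcal/mol; this step lies at the lower edge of that span. Add the class's median to a barrier at B3LYP-D3(BJ)/def2-SVP: in eight of ten or more of these steps the sum lay within 0.4 kcal/mol of the barrier at ωB97M-V/def2-TZVP; on a next step of the class allow for as much. Tried on this step: 49.8 kcal/mol expected, 49.4 kcal/mol found at ωB97M-V/def2-TZVP: off by 0.4 kcal/mol, inside the allowance.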